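`C[Si](C)(C)[C@H:8]1[CH:2]=[CH:1][CH2:7]1`

A trimethylsilyl group sits on C8, the one ring carbon with a substituent, in the reaction `C[Si](C)(C)[C@H:8]1[CH:2]=[CH:1][CH2:7]1>>C[Si](C)(C)/[CH:8]=[CH:2]\[CH:1]=[CH2:7]`. The step drawn here, read from left to right, is an electrocyclic ring opening of a cyclobutene.

Which atoms make up the ring? The reactant is a four-membered carbocycle, with C8, C2, C1 and C7 in that order around it. C8 carries the silicon of the trimethylsilyl group, one hydrogen and its two ring bonds, and it is drawn as a stereocentre. C2 and C1 each bear one hydrogen and share the ring's double bond. C7 is a methylene carbon that links C1 back to C8.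

What sits on the atoms at the bond that breaks? C8 bears the silyl group, and C7 bears two hydrogens. The substituent therefore stands directly on one end of that bond, and the other end carries hydrogen alone.

Which bonds change? C8-C7 breaks, and it is the one bond lost from the ring. No new pair of atoms is joined. C8-C2, single in the ring, rises to a double bond. C1-C7, also single in the ring, rises to a double bond. C2-C1, the ring's double bond, drops to a single bond.

What is new in the product? It is an open-chain conjugated diene with a methylene end at C7. Silicon now stands on a vinylic carbon, C8, and the stereocentre has gone. The C8-C2 double bond is drawn cis, with the trimethylsilyl group and C1 on the same side.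

Barriers from the reactant at its lowest located minimum, in electronic energy, in the gas phase, on geometries optimised at B3LYP-D3(BJ)/def2-SVP. The barrier of this step: 31.6 kcal/mol at B3LYP-D3(BJ)/def2-SVP; 33.7 kcal/mol at ωB97M-V/def2-TZVP; the move, +2.1 kcal/mol. Eight of ten of the 208 steps of its class computed alike show a move between +1.7 kcal/mol and +4.7 kcal/mol, with a median of +3.4 kcal/mol: this step lies inside that span. The barrier at B3LYP-D3(BJ)/def2-SVP with the class's median added came within 1.7 kcal/mol of the barrier at ωB97M-V/def2-TZVP in eight of ten or more of these steps: allow for as much on a next step of the class. This step's own sum, 35.0 kcal/mol, misses its barrier at ωB97M-V/def2-TZVP by 1.3 kcal/mol: within the allowance.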